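`C[C:9]#[N+:7][S-:8].FC(F)(F)[C:5]#[CH:2]>>C[c:9]1[n:7][s:8][cH:2][c:5]1C(F)(F)F`

`FC(F)(F)[C:9]#[N+:7][S-:8].FC(F)(F)[C:5]#[CH:2]>>FC(F)(F)[c:9]1[n:7][s:8][cH:2][c:5]1C(F)(F)F`

The two reactions shown share their class: either one, taken from left to right as drawn, is a 1,3-dipolar cycloaddition of a nitrile sulfide to an alkyne.

One group is swapped: the methyl member has a methyl group on C9, and the trifluoromethyl member has a trifluoromethyl group on that atom. The left-hand side of each reaction holds two molecules. One is the nitrile sulfide, a chain of C9, N7 and S8 with a formal positive charge on N7 and a formal negative charge on S8. The other is the alkyne, with C5 triple-bonded to C2, a hydrogen on C2 and a trifluoromethyl group of its own on C5. The right-hand side of each reaction is one molecule with a five-membered ring of three carbons, one nitrogen and one sulfur. Its ring atoms, in order, are C9, N7, S8, C2 and C5. The right-hand side has two new bonds, C9-C5 and S8-C2, and these close the ring. The two triple bonds of the left-hand side are gone. C9-N7 and C5-C2 each stand as a double bond in the ring. The swapped group sits directly on C9 on both sides, an atom whose bonds change. On the left-hand side C9 is the end of the nitrile sulfide chain. On the right-hand side it is the ring carbon between N7 and C5, which puts the swapped group next to C5, the ring carbon that carries the alkyne's trifluoromethyl group.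

Which member has the lower, that is the more negative, reaction energy is said only for differences above 1.0 kcal/mol; a reaction energy is, for both members, the difference between the separate, relaxed molecules of the two sides, left-hand side subtracted from right-hand side; in the solvent model no structure is relaxed again: reactants and products stand as optimised in the gas phase; only the medium changes; the reaction energies stay electronic and at B3LYP-D3(BJ)/def2-SVP.

In the gas phase the methyl member shows a reaction energy of -87.7 kcal/mol, the trifluoromethyl member one of -94.3 kcal/mol, so that the trifluoromethyl member lies 6.6 kcal/mol lower.

Taken in a conductor-like polarizable continuum model of toluene, the reaction energy is -84.9 kcal/mol in the methyl member's case and -94.4 kcal/mol in the trifluoromethyl member's: a difference of 9.5 kcal/mol, and the trifluoromethyl member lies lower.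

The trifluoromethyl member's reaction energy less the methyl member's equals the energy of an exchange on paper, in which the trifluoromethyl member's reaction runs forwards and the methyl member's backwards.

From the gas phase to the conductor-like model of toluene, +2.8 kcal/mol is the shift of the methyl member's reaction energy and -0.1 kcal/mol that of the trifluoromethyl member's: the difference goes from -6.6 kcal/mol to -9.5 kcal/mol, a change of 2.9 kcal/mol.

The count for this class covers 363 pairs built from 281 reactions: the median shift of a reaction energy is 1.8 kcal/mol in size, the median change of a difference 0.2 kcal/mol; eight in ten differences change by 0.6 kcal/mol or less; for the 186 pairs that can be ranked in the gas phase, the ranking in the conductor-like model of toluene is the same in 176, reversed in none and too close to call in 10; that count includes this pair.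

For a pair of the class that was not counted, estimate the difference in the conductor-like model of toluene by the one in the gas phase; eight times out of ten the two lie within 0.6 kcal/mol; the lower member stays the lower in 176 of 186 pairs that can be ranked; the 0.2 kcal/mol of a difference compares with 1.8 kcal/mol for a reaction energy on its own: at least double; the accuracy of the continuum model is not what these counts test.

Carried over unchanged, this pair's difference would be off by 2.9 kcal/mol, outside the 0.6 kcal/mol allowed; the ranking is the same both times: the trifluoromethyl member lies lower in the gas phase and in the conductor-like model of toluene.

How often such an estimate holds was counted on some computed cases of the class; for further cases it may hold less often.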